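Begin with the drawing and ask what it commits us to: `FC(F)[CH2:8][OH:6].CCC[N:7]=[CH2:2]>>FC(F)[CH:8]=[O:6].CCC[NH:7][CH3:2]`. C8 carries the difluoromethyl group, O6 and H8, and O6 carries H6. In the other molecule, N7 carries the propyl chain, and C2 is a methylene end joined to N7 by a double bond. As drawn, from left to right, this step is an uncatalysed transfer of two hydrogens from an alcohol to an imine.

What has to change can be read from those atoms. H8 passes from C8 to C2, and H6 passes from O6 to N7. So H8-C2 and H6-N7 form, while H8-C8 and O6-H6 break. C8-O6 rises to a double bond, and C2-N7 drops to a single bond.

A sceptic stops here and asks what any barrier for this step is a barrier of. Three things have to be known: where the structures come from, which level supplies the energy, and from where the energy is counted. Take the structures: the saddle point and the minima on both sides were optimised at B3LYP-D3(BJ)/def2-SVP, and each further level named here is a single point on those geometries. For the energies, the level is B3LYP-D3(BJ)/def2-SVP in the gas phase, the energies are given in electronic energy and a barrier is counted from the separated molecules, unless something else is named.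

How high is the saddle point at the level that located it? The step carries a barrier of 15.8 kcal/mol above the separated molecules, in electronic energy at B3LYP-D3(BJ)/def2-SVP in the gas phase. What does B3LYP-D3(BJ)/def2-TZVP give for the same saddle point and minima? On those geometries, the step comes to a barrier of 22.2 kcal/mol above the separated molecules, in electronic energy at B3LYP-D3(BJ)/def2-TZVP//B3LYP-D3(BJ)/def2-SVP in the gas phase. And M06-2X/6-311+G(d,p), whose name differs in functional and in basis set alike? On the same geometries, the step has a barrier of 27.9 kcal/mol above the separated molecules, in electronic energy at M06-2X/6-311+G(d,p)//B3LYP-D3(BJ)/def2-SVP in the gas phase.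

The barrier is one question; the balance between the two sides of the drawing is another. What separates the products from the reactants? The step has a -0.4 kcal/mol reaction energy between the separate, relaxed molecules of the two sides, in electronic energy at B3LYP-D3(BJ)/def2-SVP in the gas phase. On the same geometries, the next level yields a 1.0 kcal/mol reaction energy between the separate, relaxed molecules of the two sides, in electronic energy at B3LYP-D3(BJ)/def2-TZVP//B3LYP-D3(BJ)/def2-SVP in the gas phase. The remaining level, on those geometries, yields a 3.0 kcal/mol reaction energy between the separate, relaxed molecules of the two sides, in electronic energy at M06-2X/6-311+G(d,p)//B3LYP-D3(BJ)/def2-SVP in the gas phase.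

One measurement of distance is still open for this saddle point: how far does each barrier stand from the one at the level of the optimisation? Taking the levels in the same sequence, going from B3LYP-D3(BJ)/def2-SVP to B3LYP-D3(BJ)/def2-TZVP//B3LYP-D3(BJ)/def2-SVP, in electronic energy in the gas phase, raises the barrier, counted from the separated molecules, by 6.4 kcal/mol. For the remaining level, going from B3LYP-D3(BJ)/def2-SVP to M06-2X/6-311+G(d,p)//B3LYP-D3(BJ)/def2-SVP, in electronic energy in the gas phase, raises the barrier, counted from the separated molecules, by 12.1 kcal/mol.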